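Look for the bonds to make and break in `CC(C)O[C@H:2](C)[C:4](=O)[N:7]=[N+:9]=[N-:5]>>CC(C)O[C@H:2](C)[N:7]=[C:4]=O.[N:9]#[N:5]`: C2-N7 forms, C2-C4 breaks and N7-N9 breaks. That is two bonds lost and one gained, and two further bonds change their order. Which atoms are these? C2 is the carbon that carries the isopropoxy oxygen, a methyl group and a hydrogen, and on the left it is bonded to C4, the carbonyl carbon. C4 carries the azide chain through N7, the nitrogen joined to it; N9 is the central nitrogen with the formal plus charge, and N5 is the terminal nitrogen with the formal minus charge. So the reactant is an acyl azide, and you read the change as a shift of C2 from its carbon neighbour to the nitrogen next door.

What becomes of C4? It keeps its oxygen, it gives up C2, and C4-N7 rises to a double bond. C4 now stands between N7 and that oxygen, and you have an isocyanate, with C2 on its nitrogen. And the end of the chain? N7-N9 breaks, N9 and N5 leave as dinitrogen, and N9-N5 rises to a triple bond. Count the nitrogens: three on the left, one in the isocyanate, two in the dinitrogen. Count the formal charges too: the plus on N9 and the minus on N5 are gone on the right, and neither product bears any. What stays untouched? C2 is a stereocentre on both sides of the arrow, with the same three groups around it beside the new partner, and no bond of the isopropoxy group or of the methyl group changes.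

How high is the barrier for all of this? Energies are electronic, at B3LYP-D3(BJ)/def2-SVP; the barrier is counted from the minimum at the reactant end of the path; each number in a solvent rests on single points at the gas-phase geometries and is set against the gas phase; 0.5 kcal/mol or less counts as about the same. The calculation gives this step a barrier of 33.2 kcal/mol in the gas phase. The saddle point joins the acyl azide on one side to the isocyanate and dinitrogen on the other. In the conductor-like model acetonitrile lowers the barrier by 1.0 kcal/mol and toluene lowers it by 0.5 kcal/mol: the second counts as about the same as in the gas phase. In SMD acetonitrile lowers the barrier by 0.4 kcal/mol and toluene lowers it by 0.1 kcal/mol: both count as about the same as in the gas phase. Between the conductor-like model and SMD the barrier differs most for acetonitrile: by 0.6 kcal/mol, SMD's being the higher. Charges are IAO charges. The labelled atoms are C2, the carbon with the isopropoxy oxygen, C4, the carbonyl carbon, and the azide nitrogens N7, N9 and N5: at them C2-N7 forms, C2-C4 and N7-N9 break, C4-N7 rises to a double bond and N9-N5 rises to a triple bond. The labelled atoms bear 0.29 e less charge, whatever its sign, at the transition state than at the reactant end of the path. Of every 100 steps computed alike whose labelled atoms bear over 0.10 e less charge, signs aside, at the transition state, acetonitrile in the conductor-like model lowers the barrier in 31, leaves it about the same in 36 and raises it in 33: this step is one of the 31 with the lower barrier; in SMD acetonitrile leaves this step's barrier about the same.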